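`[CoH:4]<-1(<-[P:2](c2ccccc2)(c2ccccc2)c2ccccc2)(<-[CH:3](=[CH2:5]1)Cc1ccc(c(c1)OC)OC(COc1ccccc1)=O)(<-[C-:1]#[O+])<-[C-]#[O+]`

The methoxy group and the phenoxyacetate ester on the benzene ring sit unchanged on both sides of this step, and that ring stays joined through its methylene group to C3: `[CoH:4]<-1(<-[P:2](c2ccccc2)(c2ccccc2)c2ccccc2)(<-[CH:3](=[CH2:5]1)Cc1ccc(c(c1)OC)OC(COc1ccccc1)=O)(<-[C-:1]#[O+])<-[C-]#[O+]>>[Co:4](<-[C-:1]#[O+])(<-[P:2](c1ccccc1)(c1ccccc1)c1ccccc1)(<-[C-]#[O+])[CH2:5][CH2:3]Cc1cc(c(OC(=O)COc2ccccc2)cc1)OC`. What happens here is a hydride shift from cobalt to the inner carbon of a bound alkene. The alkene is terminal, with C5 as its methylene carbon and C3 as the carbon that carries the benzylic group. Both energies and geometries were computed with the neural network potential OrbMol v2; OrbMol v2 was fitted to ωB97M-V/def2-TZVPD, and a small network taught at that level on similar steps corrected energies and geometries alike. In the starting complex Co4 bears triphenylphosphine and two carbon monoxide ligands, with H4 bonded to the metal and C3 and C5 held side-on. The alkene starts lined up with the bond from Co4 to H4. At the start P2 stands opposite H4 on Co4, and at the end it still stands opposite H4. C3-H4 forms, and Co4-H4 and Co4-C3 pass into an agostic contact, leaving C5 as the carbon of a cobalt alkyl. At the end H4 and C3 are held by Co4 in an agostic contact that is not drawn.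

The forecaster had the structures, the type of step, the method and a remark on the start, but no number. The forecaster judged the metal to be a saturated hydride that needed little reorganisation, with the hydrogen only having to slide across to C3. It reasoned that migration from a late first-row metal was usually easy, as the weak, non-directional cobalt-hydrogen bond and the spherical hydrogen orbital allowed overlap with metal and carbon at once. It expected the strong donor P2 to weaken Co4-H4 and make H4 more hydridic, which would trim the barrier a little. It also reasoned that the carbon monoxide ligands kept the alkene electrophilic, while the loss of back-donation into the alkene still carried some cost. It judged that delivering hydrogen to the substituted, more crowded C3 added a small penalty, although the alkyl forming at C5 was unhindered. It expected the distant aryl ester to act only through weak dispersion contacts, whose loss could add a little more. It reasoned that a beta-agostic contact from the new C3-H4 bond would stabilise the unsaturated end form, giving an agostic-like saddle point that leaned toward the product, with Co4-H4 stretched only modestly.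

The calculation begins with the energy profile. Barriers are counted from the starting form, as gas-phase electronic energy. The path from the hydride to the alkyl passes over a climb of 2.3 kcal/mol to the saddle point. The path began from a single starting conformer. The end lies at -0.9 kcal/mol against the start, which counts as level. The guess for the barrier, 7.0 kcal/mol, turned out 4.7 kcal/mol too high.

The distances around the moving hydrogen come next. C3-H4 passes from 1.62 Å in the transition structure to 1.23 Å after the step, and for C3-H4 at the saddle the guess, 1.62 Å, equals what was computed. Co4-H4 is 1.49 Å in the transition state, against 1.47 Å before the step and 1.64 Å after the step; the guess for Co4-H4 at the transition state, 1.53 Å, came out 0.04 Å too long. The angle Co4-H4-C3 is 87° in the transition structure.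

The carbon framework on the metal follows. Co4-C3 is 2.23 Å before the step, 2.15 Å at the saddle point and 2.16 Å after the step. At the saddle point Co4-C5 is 2.07 Å, after the step 1.97 Å, and at the saddle point C3-C5 reads 1.40 Å; it is 1.36 Å before the step and 1.47 Å after the step.

The ligands that stay on cobalt complete the geometry. At the transition state Co4-P2 is 2.17 Å; it is 2.20 Å before the step and 2.14 Å after the step, and Co4-C1 stands at 1.79 Å at the transition state, against 1.76 Å before the step and 1.82 Å after the step.

Several caveats attach to these results. One arrangement of the ligands was computed, and no other reactive group of the molecule was examined. All three points were computed with paired spins, as a singlet. The electronic energies hold no zero-point energy, and a hydrogen moves in this step, and one barrier of the step, forward or back, is near the error of the method. The calculation did not choose which carbon ends on cobalt; the drawing set it.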